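Two bonds to make and one to break in `FC(F)(F)c1ccc([C:4]#[CH:5])cc1.C[S:3][OH:7]>>C[S@@:3]([C:4](c1ccc(C(F)(F)F)cc1)=[CH2:5])=[O:7]`: C5-H7 forms as H7 moves off O7, which breaks O7-H7, and C4-S3 forms at the other alkyne carbon. Now who is who. One molecule is a terminal alkyne: C4 and C5 share the triple bond, C5 is the end carbon and carries one hydrogen, and C4 is joined directly to a benzene ring. That ring carries a trifluoromethyl group para to the ring carbon joined to C4, and hydrogens on the remaining four positions. The other molecule is methanesulfenic acid: S3 carries a methyl group and a single bond to O7, and O7 carries H7, so S3, O7 and H7 make a chain with S3 and H7 at its two ends. New in the product, a vinyl sulfoxide: the triple bond between C4 and C5 is now a double bond, C4 bears S3 beside its ring, C5 is a methylene end with the former H7 as its second hydrogen, and O7 has given up its hydrogen and is drawn double to S3, which now has two carbons on it.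

A card (the numbers of one class's reactions, counted together) of this reaction's class rests on 37 reactions that we have computed ourselves; each is, as drawn, a syn addition of a sulfenic acid to an alkyne over five centres, giving the vinyl sulfoxide; they all pair ethyne with a sulfenic acid, or a terminal alkyne with methanesulfenic acid or another sulfenic acid; in all they have 10 to 16 non-hydrogen atoms. The card's reactions differ from one another in the group on the triple bond and the group on the sulfur of a sulfenic acid. The level is ωB97M-V/def2-TZVP//B3LYP-D3(BJ)/def2-SVP in the gas phase, the energies are electronic, and a barrier counts from the separated molecules. The card's barriers have a median of 13.1 kcal/mol; eight of ten lie between 11.6 kcal/mol and 16.1 kcal/mol. Estimating each member by the median of all the others gives a mean absolute error of 1.6 kcal/mol, and 73% of the members come out within two kcal/mol. This reaction's own estimate, made without it, is 13.1 kcal/mol. This reaction's barrier from the calculation itself is 12.4 kcal/mol. Held against the range that eight in ten of the card's barriers fill, this barrier lies inside it. The estimate missed by 0.7 kcal/mol, too high; that is smaller than the card's mean error of 1.6 kcal/mol. At the saddle point, eight of ten of the card's reactions show C5-H7 at 1.38 Å to 1.49 Å; estimate 1.44 Å, calculation 1.46 Å; eight of ten of the card's reactions show C4-S3 at 2.36 Å to 2.46 Å; estimate 2.40 Å, calculation 2.39 Å; eight of ten of the card's reactions show O7-H7 at 1.13 Å to 1.21 Å; estimate 1.17 Å, calculation 1.15 Å.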